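Study notes, one barrier, starting from the drawing: `Fc1ccc([C:1]#[N+:4][CH2-:9])cc1.FC(F)C[C:5]#[CH:6]>>Fc1ccc([C:1]2=[N:4][CH2:9][C:5](CC(F)F)=[CH:6]2)cc1`. The para-fluorophenyl group sits on C1. N4 stands between C1 and the methylene end C9, with a formal plus on N4 and a formal minus on C9. On the alkyne the difluoroethyl group sits on C5, and C6 carries a hydrogen. C1-C6 and C9-C5 are the two new bonds. The product is drawn with a five-membered ring.

The step drawn here, read from left to right, is a 1,3-dipolar cycloaddition of a nitrile ylide to an alkyne.

The forecaster reasoned that the dipole would be reactive and C9 strongly nucleophilic. It judged the fluorines of the difluoroethyl group too remote to polarize the triple bond. The forecaster expected an early transition state that still had a barrier to cross. It argued that new single bonds would replace pi bonds and that a high-energy dipole would be quenched. It thought the aryl group would stabilise the dipole and reduce the energy released.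

So how high is the climb? Convention for these notes: what follows is electronic energy at ωB97M-V/def2-TZVP on geometries from B3LYP-D3(BJ)/def2-SVP in the gas phase wherever nothing else is named, with each barrier counted from the separated molecules. The calculation gives an 8.2 kcal/mol barrier in electronic energy above the separated molecules at ωB97M-V/def2-TZVP//B3LYP-D3(BJ)/def2-SVP in the gas phase. The blind forecast of 8.0 kcal/mol for the barrier in electronic energy above the separated molecules at ωB97M-V/def2-TZVP//B3LYP-D3(BJ)/def2-SVP in the gas phase was 0.2 kcal/mol too low, which counts as a hit.

Now the same saddle point in other kinds of energy. Zero-point energy is the vibrational energy a molecule keeps even at absolute zero. Including it gives an 8.8 kcal/mol barrier in electronic energy with zero-point energy above the separated molecules at ωB97M-V/def2-TZVP//B3LYP-D3(BJ)/def2-SVP in the gas phase. Enthalpy comes next, with an 8.7 kcal/mol barrier in enthalpy above the separated molecules at ωB97M-V/def2-TZVP//B3LYP-D3(BJ)/def2-SVP in the gas phase. Free energy brings a 19.7 kcal/mol barrier in free energy (harmonic, 1 atm) above the separated molecules at ωB97M-V/def2-TZVP//B3LYP-D3(BJ)/def2-SVP in the gas phase. Worth keeping the shift as well: going from electronic energy to free energy (harmonic, 1 atm) at B3LYP-D3(BJ)/def2-SVP in the gas phase raises the barrier, counted from the separated molecules, by 11.5 kcal/mol. The treatment of the low modes appears in a 21.7 kcal/mol barrier in free energy (low modes after Grimme, 1 atm) above the separated molecules at ωB97M-V/def2-TZVP//B3LYP-D3(BJ)/def2-SVP in the gas phase. The standard state appears in a 17.8 kcal/mol barrier in free energy (harmonic, 1 M) above the separated molecules at ωB97M-V/def2-TZVP//B3LYP-D3(BJ)/def2-SVP in the gas phase. Both choices meet in a 19.8 kcal/mol barrier in free energy (low modes after Grimme, 1 M) above the separated molecules at ωB97M-V/def2-TZVP//B3LYP-D3(BJ)/def2-SVP in the gas phase.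

Next question: where does the count start? The two partners can also start from their complex, and that zero carries an 11.9 kcal/mol barrier in electronic energy above the complex of the two partners at ωB97M-V/def2-TZVP//B3LYP-D3(BJ)/def2-SVP in the gas phase. On the same zero, free energy shows a 15.9 kcal/mol barrier in free energy (harmonic, 1 atm) above the complex of the two partners at ωB97M-V/def2-TZVP//B3LYP-D3(BJ)/def2-SVP in the gas phase. With the low modes treated separately, the entry is a 14.0 kcal/mol barrier in free energy (low modes after Grimme, 1 atm) above the complex of the two partners at ωB97M-V/def2-TZVP//B3LYP-D3(BJ)/def2-SVP in the gas phase.

How far apart do the two zeros lie? Counted from the complex of the two partners the barrier in electronic energy at B3LYP-D3(BJ)/def2-SVP in the gas phase is 4.7 kcal/mol higher than counted from the separated molecules. The depth of the complex is no sharp number here: in a double-zeta basis close partners borrow each other's basis functions, and that lowers both the complex and the transition state by a few kcal/mol against the separated molecules.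

Last, where the step leads. The path has a reaction energy of -93.0 kcal/mol in electronic energy between the minima at the two ends of the path at ωB97M-V/def2-TZVP//B3LYP-D3(BJ)/def2-SVP in the gas phase. The step has a reaction energy of -97.0 kcal/mol in electronic energy between the separate, relaxed molecules of the two sides at ωB97M-V/def2-TZVP//B3LYP-D3(BJ)/def2-SVP in the gas phase. The path also has a reaction energy of -89.9 kcal/mol in electronic energy between the minima at the two ends of the path at B3LYP-D3(BJ)/def2-SVP in the gas phase. On the reaction energy, the blind forecast of -62.0 kcal/mol for the reaction energy in electronic energy between the separate, relaxed molecules of the two sides at ωB97M-V/def2-TZVP//B3LYP-D3(BJ)/def2-SVP in the gas phase was 35.0 kcal/mol too high.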